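`[CH:8]#[N+:5][CH2-:6].CC(=O)O[CH:7]=[C:1](C)C`

Notes to self on this cycloaddition. Bonds to be made: C8-C1 forms and C6-C7 forms. Nothing is broken outright as drawn. C1-C7 is the double bond of the alkene and drops to a single bond in the product, and C8-N5 drops from a triple bond to a double bond.

The two partners are `[CH:8]#[N+:5][CH2-:6]` and `CC(=O)O[CH:7]=[C:1](C)C`. In the small one, N5 carries the formal positive charge and sits between C8 and C6, and the methylene end C6 carries the formal negative charge. In the alkene, C7 bears the acetoxy group and C1 bears two methyl groups. The product is `CC(=O)O[C@@H:7]1[CH2:6][N:5]=[CH:8][C:1]1(C)C`. Reading it atom by atom: C7 is joined to C6, C6 to N5, N5 to C8, C8 to C1, and C1 back to C7, so a five-membered ring has closed. The acetoxy carbon ends up next to the methylene, and the carbon with the two methyl groups ends up next to the imine carbon.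

Questions to carry along the path. Does the path have an intermediate on it? Where on the path does the transition state lie? How far have the two new bonds come there, and is one of them further along than the other? How high is the barrier?

Conventions, so I do not trip over them later: the bond orders are of Wiberg's kind, in the IAO basis, and energies are given in electronic energy at B3LYP-D3(BJ)/def2-SVP in the gas phase, unless something else is named, and a barrier is counted from the complex of the two partners.

On the shape of the path, the path runs in one stage.

Now walk along it from the reactant end, watching the two carbon-carbon distances and their bond orders side by side. On the climb, at 25% of the stretch of the path in which the bonds change the electronic energy at B3LYP-D3(BJ)/def2-SVP in the gas phase is 13.9 kcal/mol above the complex of the two partners, with C8-C1 at 2.44 Å (bond order 0.18), C6-C7 at 2.51 Å (0.18).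

Next thing to find is the top. In the calculation the transition state comes at 31% of the stretch of the path in which the bonds change, and judged by how far the bond changes have come, the transition state is early. For the question about the two new bonds, at the transition state, C8-C1 and C6-C7 are about equally far along.

The height of that top comes out as a 14.5 kcal/mol barrier in electronic energy above the complex of the two partners at B3LYP-D3(BJ)/def2-SVP in the gas phase. A single-point energy on the same geometries gives a 15.9 kcal/mol barrier in electronic energy above the complex of the two partners at ωB97M-V/def2-TZVP//B3LYP-D3(BJ)/def2-SVP in the gas phase.

Beyond the top, I want to know where each new bond passes the middle of its own change. C8-C1 reaches half of its change at 49% of the stretch of the path in which the bonds change, and C6-C7 reaches half of its change at 48% of that stretch.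

Last look is on the product side, again at the same two distances and at the energy relative to the starting complex: at 74% of the stretch of the path in which the bonds change the electronic energy at B3LYP-D3(BJ)/def2-SVP in the gas phase is 16.7 kcal/mol below the complex of the two partners, with C8-C1 at 1.91 Å (bond order 0.77), C6-C7 at 1.99 Å (0.79).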